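How high is the barrier for `N1[O:3][CH:8]1[CH2:4][OH:6]>>N1[O:3][CH2:4][CH:8]1[OH:6]`, and what margin do I keep when I estimate the barrier of a further step of this sort?

Start with the bonds: C8-O6 and C4-O3 have to form, and C8-O3 and C4-O6 have to break. The bonds that change in this step: two carbon-oxygen bonds form and two carbon-oxygen bonds break; the members of its class, steps that start from one molecule, drawn from two public data sets and recomputed here, share this pattern. Membership goes by the changing bonds and by which of them share an atom, not by what else the molecule bears; the largest member has 9 non-hydrogen atoms.

Now look at the reactant, `N1[O:3][CH:8]1[CH2:4][OH:6]`. It is an oxaziridine, a three-membered ring of a nitrogen atom, O3 and C8. The nitrogen bears one hydrogen and is bonded to both O3 and C8. O3 bears no hydrogen. C8 is the ring carbon, bonded to both ring heteroatoms, and it carries one hydrogen and the side chain. That side chain is the methylene carbon C4, with two hydrogens, and C4 holds the hydroxyl group through O6. Neither molecule bears a formal charge, and both contain the same atoms, so this is a rearrangement of one molecule.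

The product, `N1[O:3][CH2:4][CH:8]1[OH:6]`, has a new four-membered ring of the nitrogen, O3, C4 and C8. In it C4 is a ring methylene bonded to O3, and C8 now bears the hydroxyl group through O6.

At the saddle point the reacting atoms C8, O3, C4 and O6 form a ring of four atoms.

In this class one molecule passes through the saddle point; its barriers here are measured from the minimum at the reactant end of the path, at B3LYP-D3(BJ)/def2-SVP, on that level's own geometries and harmonic frequencies, the gas ideal at 1 atm, 298.15 K. The Gibbs free energy of activation is the electronic barrier plus the changes in zero-point energy and thermal enthalpy, plus the entropy term, which is minus the temperature times the change in entropy. The electronic barrier of this step, 81.6 kcal/mol, becomes 79.6 kcal/mol in free energy: the correction amounts to -2.0 kcal/mol. In the 127 steps counted for this class the median correction is -3.5 kcal/mol, four in five from -4.9 kcal/mol to -2.6 kcal/mol; this step's correction lies over that range. To estimate a further step of this class, take 3.5 kcal/mol off its electronic barrier and expect to be within 1.4 kcal/mol, as for at least four in five counted steps. 81.6 kcal/mol less 3.5 kcal/mol leaves 78.1 kcal/mol; computed: 79.6 kcal/mol; the gap, 1.5 kcal/mol, lies outside the margin.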